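A: Look at `C[C:6]1(C)[C:4](=O)[O:9][C:7]1(O)O` as drawn. It is a ring of four atoms: C6, C4, O9 and C7. C6 carries two methyl groups, C4 carries a carbonyl oxygen, and C7 carries two hydroxyl groups besides the ring oxygen O9.

B: And the products?

A: `O[C:7](O)=[O:9]` and `C[C:6](C)=[C:4]=O`. C7-C6 breaks and C4-O9 breaks. C6-C4 rises to a double bond, and C7-O9 rises to a double bond. The ring splits into two pieces.

B: What would someone say who had only these drawings?

A: The forecaster reasoned that stretching C7-C6 would leave C7 cationic in character, with three oxygens to stabilise it. It reasoned that the negative character on C6 would spread over C4 onto the carbonyl oxygen. The forecaster thought that C4-O9 had no comparable help, so it expected C7-C6 to change before C4-O9.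

B: Any intermediate in that picture?

A: The forecaster expected a single transition state and a path in one stage, with no second stage afterward. It judged that two sigma bonds would have to give way against pi bonds only partly formed, and it expected the opened ring and the carbonyl products to offset part of that cost. From this balance it guessed its barrier, and it guessed that the transition state would be central.

B: Then let us walk the path. Conventions before anything else.

A: For the energies, what follows is electronic energy at B3LYP-D3(BJ)/def2-SVP in the gas phase wherever nothing else is named, with each barrier counted from the minimum at the reactant end of the path. For the bonds, charges are IAO charges and bond orders are Wiberg bond orders in the IAO basis.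

B: Show me the two ring bonds at a point on the reactant side of the stretch.

A: In the calculation, at 26% of the stretch of the path in which the bonds change the electronic energy at B3LYP-D3(BJ)/def2-SVP in the gas phase is 29.6 kcal/mol above the minimum at the reactant end of the path, with C7-C6 at 1.76 Å (bond order 0.75), C4-O9 at 1.41 Å (0.92).

B: Where does the top of the path stand?

A: On the same scale, the transition state lies at 63% of the stretch of the path in which the bonds change. The climb to it comes out as a 43.1 kcal/mol barrier in electronic energy above the minimum at the reactant end of the path at B3LYP-D3(BJ)/def2-SVP in the gas phase. A single-point energy on the same geometry yields a 47.9 kcal/mol barrier in electronic energy above the minimum at the reactant end of the path at ωB97M-V/def2-TZVP//B3LYP-D3(BJ)/def2-SVP in the gas phase.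

B: How does that number sit with the blind one?

A: The blind forecast of 38.0 kcal/mol for the barrier in electronic energy above the minimum at the reactant end of the path at B3LYP-D3(BJ)/def2-SVP in the gas phase came out 5.1 kcal/mol too low.

B: And the location of the saddle point?

A: As to where it lies, the blind forecast that the transition state would be central holds: judged by how far the bond changes have come, the transition state is central.

B: Now a point beyond the top. I want to see the same two bonds again.

A: Past the saddle point, at 77% of the stretch of the path in which the bonds change the electronic energy at B3LYP-D3(BJ)/def2-SVP in the gas phase is 39.3 kcal/mol above the minimum at the reactant end of the path, with C7-C6 at 2.45 Å (bond order 0.10), C4-O9 at 1.79 Å (0.38).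

B: Where is each bond midway through its change?

A: The computed bond orders say that C7-C6 is half changed at 52% of the stretch of the path in which the bonds change, and that C4-O9 is half changed at 69% of that stretch.

B: What of the sequence, then?

A: On the sequence of the two breaks: the blind forecast that C7-C6 would change before C4-O9 along the path has the numbers leaning in its favour: they put C7-C6 ahead, though not by enough on every measure for a firm call.

B: Last question: how many stages along the path?

A: Regarding the number of stages, the forecast that the path would run in one stage holds: along the path the bonds change in one stage.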